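Which groups sit on the reacting atoms? The reaction as drawn is `COC(=O)[C:4]#[N+:5][S-:1].COC(=O)[C:3]#[C:8]c1ccccc1>>COC(=O)[c:4]1[n:5][s:1][c:3](C(=O)OC)[c:8]1-c1ccccc1`. In `COC(=O)[C:4]#[N+:5][S-:1]`, an ester group sits on C4, C4 is triple-bonded to N5, and S1 stands at the end of the chain on N5. In `COC(=O)[C:3]#[C:8]c1ccccc1`, C3 bears a second ester group and C8 bears a phenyl ring.

What kind of step joins them? The step drawn here, read from left to right, is a 1,3-dipolar cycloaddition of a nitrile sulfide to an alkyne.

Which bonds are new? The new bonds are C4-C8 and S1-C3. The product `COC(=O)c1nsc(C(=O)OC)c1-c1ccccc1` holds a five-membered ring.

How high should the climb be? The forecaster thought the dipole intrinsically reactive, with a weak nitrogen-sulfur linkage and poor stabilization. It reasoned that the ester on C4 would make that carbon a better electrophile. The forecaster expected a cost from the phenyl ring near the forming C4-C8 bond. It also expected a cost from bending two linear units.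

How much energy should the step release? The forecaster reasoned that the step would trade two pi bonds for two new single bonds. It expected the product ring to gain stabilization. It also expected the high-energy nitrile sulfide to be consumed, so the step should run strongly downhill.

How high is the climb in the calculation? From here on, energies are given in electronic energy at ωB97M-V/def2-TZVP//B3LYP-D3(BJ)/def2-SVP in the gas phase, unless something else is named, and a barrier is counted from the separated molecules. The calculation finds a barrier of 6.7 kcal/mol in electronic energy above the separated molecules at ωB97M-V/def2-TZVP//B3LYP-D3(BJ)/def2-SVP in the gas phase. The blind forecast of 11.0 kcal/mol for the barrier in electronic energy above the separated molecules at ωB97M-V/def2-TZVP//B3LYP-D3(BJ)/def2-SVP in the gas phase lies 4.3 kcal/mol over the calculated value.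

What do the other kinds of energy make of the same saddle point? With zero-point energy the step shows a barrier of 7.0 kcal/mol in electronic energy with zero-point energy above the separated molecules at ωB97M-V/def2-TZVP//B3LYP-D3(BJ)/def2-SVP in the gas phase. In enthalpy the step shows a barrier of 6.8 kcal/mol in enthalpy above the separated molecules at ωB97M-V/def2-TZVP//B3LYP-D3(BJ)/def2-SVP in the gas phase. In free energy it shows a barrier of 20.4 kcal/mol in free energy (harmonic, 1 atm) above the separated molecules at ωB97M-V/def2-TZVP//B3LYP-D3(BJ)/def2-SVP in the gas phase. Going from electronic energy to free energy (harmonic, 1 atm) at B3LYP-D3(BJ)/def2-SVP in the gas phase raises the barrier, counted from the separated molecules, by 13.8 kcal/mol.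

What happens to the soft vibrations? The treatment of low modes after Grimme places each vibration's entropy between that of a harmonic oscillator and that of a free rotor, closer to the rotor the softer the vibration, while zero-point energy and enthalpy stay harmonic. This treatment yields a barrier of 21.4 kcal/mol in free energy (low modes after Grimme, 1 atm) above the separated molecules at ωB97M-V/def2-TZVP//B3LYP-D3(BJ)/def2-SVP in the gas phase.

What does the standard state do? The other standard state yields a barrier of 18.5 kcal/mol in free energy (harmonic, 1 M) above the separated molecules at ωB97M-V/def2-TZVP//B3LYP-D3(BJ)/def2-SVP in the gas phase. With the low modes treated as above, the step has a barrier of 19.5 kcal/mol in free energy (low modes after Grimme, 1 M) above the separated molecules at ωB97M-V/def2-TZVP//B3LYP-D3(BJ)/def2-SVP in the gas phase.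

Where does the step lead? The path closes with a -72.0 kcal/mol reaction energy in electronic energy between the minima at the two ends of the path at B3LYP-D3(BJ)/def2-SVP in the gas phase. The same ends carry a -83.6 kcal/mol reaction energy in electronic energy between the minima at the two ends of the path at ωB97M-V/def2-TZVP//B3LYP-D3(BJ)/def2-SVP in the gas phase. The step shows a -90.7 kcal/mol reaction energy in electronic energy between the separate, relaxed molecules of the two sides at ωB97M-V/def2-TZVP//B3LYP-D3(BJ)/def2-SVP in the gas phase. On the overall energy, the blind forecast of -78.0 kcal/mol for the reaction energy in electronic energy between the separate, relaxed molecules of the two sides at ωB97M-V/def2-TZVP//B3LYP-D3(BJ)/def2-SVP in the gas phase lies 12.7 kcal/mol over the calculated value.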